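Which groups sit on the reacting atoms of `Fc1ccc(/[CH:3]=[CH:9]/[CH:8]=[CH2:1])cc1.N#C/[CH:4]=[CH:6]/Cl>>N#C[C@@H:4]1[C@@H:3](c2ccc(F)cc2)[CH:9]=[CH:8][CH2:1][C@H:6]1Cl`? C3 carries a fluorophenyl ring and C1 is a bare methylene end, so the two outer carbons of the diene differ. C4 carries the cyano group and C6 carries chlorine, and these two carbons are joined by the double bond of the dienophile. C9 and C8 lie between C3 and C1 and bear only hydrogen.

The step drawn here, read from left to right, is a Diels-Alder reaction.

What must change in the bonds? C1-C6 and C3-C4 form, and the product has a ring of six carbons. C8-C9 rises to a double bond. C1-C8, C9-C3 and C6-C4 each drop to a single bond. The saddle point studied here is the exo one, with six reacting atoms in its ring.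

How hard should the climb be? The forecaster reasoned that the aryl group and the chlorine and cyano substituents would raise the barrier above that of a plainer diene and dienophile. How much energy should the step release? The forecaster expected a strongly exothermic reaction because two pi bonds become two sigma bonds. It reasoned that lost conjugation between the aryl ring and the diene would temper that release a bit.

What is meant by the barrier has to be fixed before any number appears. Energies are given in electronic energy at ωB97M-V/def2-TZVP//B3LYP-D3(BJ)/def2-SVP in the gas phase and a barrier is counted from the separated molecules, unless something else is named. On that footing the step has a barrier that comes to 17.6 kcal/mol in electronic energy above the separated molecules at ωB97M-V/def2-TZVP//B3LYP-D3(BJ)/def2-SVP in the gas phase. The blind forecast of 18.5 kcal/mol for the barrier in electronic energy above the separated molecules at ωB97M-V/def2-TZVP//B3LYP-D3(BJ)/def2-SVP in the gas phase was 0.9 kcal/mol too high, which counts as a hit.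

What happens to this one saddle point when the kind of energy changes? Each number below belongs to the same structure, and only the quantity differs. The first correction gives a barrier that comes to 19.3 kcal/mol in electronic energy with zero-point energy above the separated molecules at ωB97M-V/def2-TZVP//B3LYP-D3(BJ)/def2-SVP in the gas phase. Then comes a barrier that comes to 18.4 kcal/mol in enthalpy above the separated molecules at ωB97M-V/def2-TZVP//B3LYP-D3(BJ)/def2-SVP in the gas phase. The next step on the ladder brings a barrier that comes to 32.8 kcal/mol in free energy (harmonic, 1 atm) above the separated molecules at ωB97M-V/def2-TZVP//B3LYP-D3(BJ)/def2-SVP in the gas phase. A different handling of the vibrations yields a barrier that comes to 33.6 kcal/mol in free energy (low modes after Grimme, 1 atm) above the separated molecules at ωB97M-V/def2-TZVP//B3LYP-D3(BJ)/def2-SVP in the gas phase.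

Which standard state applies? A free energy for dissolved molecules refers to a standard state of fixed concentration, the molar state, in place of fixed pressure. With that state the harmonic treatment gives a barrier that comes to 30.9 kcal/mol in free energy (harmonic, 1 M) above the separated molecules at ωB97M-V/def2-TZVP//B3LYP-D3(BJ)/def2-SVP in the gas phase. The Grimme treatment gives a barrier that comes to 31.7 kcal/mol in free energy (low modes after Grimme, 1 M) above the separated molecules at ωB97M-V/def2-TZVP//B3LYP-D3(BJ)/def2-SVP in the gas phase.

Where does the step lead? The path ends with a reaction energy that comes to -35.2 kcal/mol in electronic energy between the minima at the two ends of the path at B3LYP-D3(BJ)/def2-SVP in the gas phase. The calculation also reports a reaction energy that comes to -40.6 kcal/mol in electronic energy between the minima at the two ends of the path at ωB97M-V/def2-TZVP//B3LYP-D3(BJ)/def2-SVP in the gas phase. The two sides show a reaction energy that comes to -45.7 kcal/mol in electronic energy between the separate, relaxed molecules of the two sides at ωB97M-V/def2-TZVP//B3LYP-D3(BJ)/def2-SVP in the gas phase. The blind forecast of -38.0 kcal/mol for the reaction energy in electronic energy between the separate, relaxed molecules of the two sides at ωB97M-V/def2-TZVP//B3LYP-D3(BJ)/def2-SVP in the gas phase was 7.7 kcal/mol too high.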